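`[CH3:7][OH:9].Fc1ccccc1[N:4]=[CH2:5]`

Two bonds to make, H7-C5 and H9-N4, and two to break, H7-C7 and O9-H9, in `[CH3:7][OH:9].Fc1ccccc1[N:4]=[CH2:5]>>[CH2:7]=[O:9].Fc1ccccc1[NH:4][CH3:5]`. The step drawn here, read from left to right, is an uncatalysed transfer of two hydrogens from an alcohol to an imine. On the left, the alcohol is methanol, `[CH3:7][OH:9]`: C7 carries H7 and two unnamed hydrogens, and O9 carries H9. Its partner is the imine `[CH2:5]=[N:4]c1ccccc1F`, with C5 as a methylene end doubly bonded to N4, and N4 attached to a benzene ring. That ring has a fluorine on the carbon next to the one bearing N4. On the right, methanol has become formaldehyde, `[CH2:7]=[O:9]`, and the imine has become the amine `[CH3:5][NH:4]c1ccccc1F`. No atom on either side carries a formal charge as drawn. H7 passes from C7 to C5, and C5 is now a methyl carbon on N4, with H7 beside its two original hydrogens. H9 passes from O9 to N4, and N4 now has three single bonds: to C5, to the former H9 and to the ring. C7-O9 rises to a double bond. In formaldehyde, O9 is bonded to C7 alone, and C7 has two hydrogens. C5-N4 drops to a single bond. The comparison is of electronic energies in the gas phase; a reaction energy is the difference between the separate, relaxed molecules of the two sides; the geometries come from B3LYP-D3(BJ)/def2-SVP and stay the same at both levels. At B3LYP-D3(BJ)/def2-SVP this step's reaction energy is -10.9 kcal/mol; at ωB97M-V/def2-TZVP it is -8.5 kcal/mol: the reaction energy shifts by +2.4 kcal/mol. In this class, with 168 steps counted, the shift has a median of +1.7 kcal/mol, eight of ten from +0.2 kcal/mol to +2.8 kcal/mol; among those counted, this step lies inside that span. On a further step of the class, add 1.7 kcal/mol to the value at B3LYP-D3(BJ)/def2-SVP, and the result estimates its reaction energy at ωB97M-V/def2-TZVP, allowing 1.5 kcal/mol (how far the span above reaches from its median); the margin is on the shift between the two levels alone, not on how accurate either level is. Applied to this step, the rule turns -10.9 kcal/mol into -9.2 kcal/mol (plus 1.7 kcal/mol); the value computed at ωB97M-V/def2-TZVP is -8.5 kcal/mol; the difference, 0.7 kcal/mol, is inside the margin.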